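`C[C:3]1(C)[CH:6]=[CH:7][CH:5]=[CH:1][S:8]1>>C[C:3](C)=[CH:6]/[CH:7]=[CH:5]\[CH:1]=[S:8]`

`C[C:3]1(C)[S:8][CH:1]=[CH:5][CH:7]=[C:6]1CC#N>>C[C:3](C)=[C:6](CC#N)/[CH:7]=[CH:5]\[CH:1]=[S:8]`

Read from left to right, both reactions drawn here are of one class: each is a six-electron ring opening of a 2H-thiopyran, in which the bond from sulfur to the saturated ring carbon breaks, to an open-chain thiocarbonyl compound with a cis middle double bond.

The single change between the two structures is the group on C6: a hydrogen atom in the hydrogen member, a cyanomethyl group in the cyanomethyl member. That group is joined to the ring through its methylene carbon and carries the cyano group at its other end. Each reactant is a six-membered ring of five carbon atoms and one sulfur atom. In both members, C3 carries two methyl groups and is bonded to S8 and C6, while C6-C7 and C5-C1 are drawn as double bonds. C7, C5 and C1 carry one hydrogen atom each. One bond breaks, S8-C3, and none forms. In the same step, each of C3-C6, C7-C5 and S8-C1 rises to a double bond, and each of C6-C7 and C5-C1 drops to a single bond. C6 is neither end of the breaking bond; it stands directly next to C3, the atom that loses its bond to sulfur. Each product is an open chain that runs from C3, still bearing its two methyl groups, through C6, C7, C5 and C1 to a terminal thiocarbonyl sulfur, S8. The group on C6 stays in place in both products.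

Each structure is the one optimised at B3LYP-D3(BJ)/def2-SVP, whatever the level of its energy; two barriers that lie 1.0 kcal/mol or less apart count as too close to call; both members' barriers are counted from the reactant at its lowest located minimum; electronic energy and the gas phase hold for every barrier here. At M06-2X/def2-TZVP one finds a barrier of 29.6 kcal/mol for the hydrogen member and of 31.4 kcal/mol for the cyanomethyl member; between the two lies a gap of 1.8 kcal/mol, the hydrogen member being the lower. At ωB97M-V/def2-TZVP, the hydrogen member has a barrier of 30.9 kcal/mol and the cyanomethyl member one of 32.5 kcal/mol: the hydrogen member has the lower one, by 1.6 kcal/mol. Set against M06-2X/def2-TZVP, ωB97M-V/def2-TZVP moves the hydrogen member's barrier by +1.3 kcal/mol and the cyanomethyl member's by +1.1 kcal/mol: the gap (the cyanomethyl member's barrier less the hydrogen member's) goes from +1.8 kcal/mol to +1.6 kcal/mol and so moves by 0.2 kcal/mol. Across 263 counted pairs of 242 reactions in this class, a gap moves by 0.2 kcal/mol in the median where a barrier moves by 1.2 kcal/mol (sizes alone), and by 0.4 kcal/mol or less in eight pairs of ten; 154 of the pairs have a gap that is called at M06-2X/def2-TZVP: at ωB97M-V/def2-TZVP the order is kept in 148 of these, turned round in none and too close to call in 6; this pair is one of those counted. Where a further pair of the class comes in, the gap at ωB97M-V/def2-TZVP is usually found within 0.4 kcal/mol of the gap at M06-2X/def2-TZVP; against a gap's 0.2 kcal/mol, a barrier's own median move is 1.2 kcal/mol: twice as much or more; the 0.4 kcal/mol comes from the spread of the gaps' moves and holds nothing of the error of either level. The gap of this pair moves by 0.2 kcal/mol, which lies within the 0.4 kcal/mol of eight in ten; the pair's order holds: the hydrogen member has the lower barrier at M06-2X/def2-TZVP and at ωB97M-V/def2-TZVP.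

How often such an estimate holds was counted on some computed cases of the class; for further cases it may hold less often.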